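`COC[C:4]1([N+:1](=[O:5])[O-:8])CCCCC[CH2:9]1>>COC[C:4]1=[CH:9]CCCCC1.[N:1](=[O:5])[OH:8]`

`C[C:4]1([N+:1](=[O:5])[O-:8])CCCCC[CH2:9]1>>C[C:4]1=[CH:9]CCCCC1.[N:1](=[O:5])[OH:8]`

Each of the two reactions drawn here, read from left to right, is a five-centre loss of nitrous acid from a nitroalkane.

One group is swapped between the two drawings: the methoxymethyl member carries a methoxymethyl group on C4 where the methyl member carries a methyl group. The rest of the two starting molecules is alike. Each is a cycloheptane, a seven-membered carbon ring, and C4 is the ring carbon holding both the changed group and the nitro group, so it has no hydrogen. The nitro nitrogen is N1, with its oxygens O5 and O8. The ring neighbour C9 is a methylene carbon, and H9 is one of its two hydrogens. In both members one bond forms and two break: H9-O8 forms, H9-C9 breaks, and C4-N1 breaks, which takes the nitrogen off the ring. C9-C4 rises to a double bond. The changed group is attached directly to C4, an atom that loses its bond to nitrogen and ends up in the new double bond; the group's own bonds stay as drawn. The products are a cycloheptene carrying the group on its alkene carbon C4, and nitrous acid, made up of N1, O5, O8 and H9.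

Both kinds of energy are computed on one set of geometries, optimised at B3LYP-D3(BJ)/def2-SVP, with the harmonic frequencies from there; gaps of 1.0 kcal/mol or less are left uncalled; the barriers are given at B3LYP-D3(BJ)/def2-SVP, in the gas phase, all of them; for either member a barrier is the height above the reactant at its lowest located minimum; zero-point-corrected means that the zero-point energy of the harmonic vibrations is added to the electronic energy. In electronic energy the barrier is 44.4 kcal/mol for the methoxymethyl member and 39.2 kcal/mol for the methyl member; the gap is 5.2 kcal/mol, and the lower barrier is the methyl member's. In the zero-point-corrected energy one finds a barrier of 39.3 kcal/mol for the methoxymethyl member and of 33.9 kcal/mol for the methyl member, a gap of 5.4 kcal/mol with the methyl member as the lower. From electronic energy to the zero-point-corrected energy the methoxymethyl member's barrier moves by -5.1 kcal/mol and the methyl member's by -5.3 kcal/mol: the gap (the methyl member's barrier less the methoxymethyl member's) goes from -5.2 kcal/mol to -5.4 kcal/mol and so moves by 0.2 kcal/mol. With 88 pairs of 93 reactions of this class counted, barriers move by 5.2 kcal/mol in the median, gaps by 0.2 kcal/mol, each taken without its sign; in eight of ten pairs the gap moves by 0.3 kcal/mol at most; 46 of the pairs have a gap that is called in electronic energy: in the zero-point-corrected energy the order is kept in 45 of these, turned round in none and too close to call in 1; this pair is one of those counted. Where a further pair of the class comes in, the gap in the zero-point-corrected energy is usually found within 0.3 kcal/mol of the gap in electronic energy; a single barrier is another matter: its median move, 5.2 kcal/mol, is at least twice the gap's, 0.2 kcal/mol; the 0.3 kcal/mol comes from the spread of the gaps' moves and says nothing of the error of the harmonic treatment. Here the gap moves by 0.2 kcal/mol, which is within the allowance of 0.3 kcal/mol; the pair's order holds: the methyl member has the lower barrier in electronic energy and in the zero-point-corrected energy.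

How often such an estimate holds was counted on some computed cases of the class; for further cases it may hold less often.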